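Here is today's step, and you see exactly what the forecaster saw: `O=[N+]([O-])c1cccc(/[CH:5]=[CH:8]/[O:6][CH2:3][CH:4]=[CH2:7])c1>>O=[N+]([O-])c1cccc([C@H:5]([CH2:7][CH:4]=[CH2:3])[CH:8]=[O:6])c1`. The forecaster thought at once of a concerted shift through a cyclic array of six atoms. The step drawn here, read from left to right, is a Claisen-type [3,3]-sigmatropic rearrangement of an allyl vinyl or allyl aryl ether, sulfide or amine.

Before you follow that thought, read the drawing with me. On the left, O6 is bonded to C3 of an allyl chain, and that chain runs on through C4 to the terminal C7. On its other side O6 is bonded to C8, C8 is double-bonded to C5, and C5 carries a benzene ring with a nitro group in the meta position. Which bonds must change? C5-C7 forms and O6-C3 breaks. C8-O6 rises to a double bond and C3-C4 rises to a double bond, while C5-C8 drops to a single bond and C4-C7 drops to a single bond. Walk round from C5 through C8, O6, C3 and C4 to C7 and you have counted the six atoms of the ring. At the saddle point of this path those six atoms lie roughly as in the boat form of cyclohexane, not as in its chair form.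

How high should the climb be? The forecaster reasoned that orbital overlap would be poorer in a boat than in a chair. It argued that the benzene ring on C5 would lose its conjugation with the double bond, and it thought that this loss would push the barrier up. The forecaster expected the ring to win back only part of that cost by stabilising radical-like character on C5. The forecaster concluded with a single figure for the barrier of the boat.

And the lengths? The forecaster expected the new C5-C7 bond to be still long at the saddle point. It reasoned that O6-C3 would be stretched and somewhat more advanced because oxygen leaves readily. The forecaster concluded that the saddle would sit centrally between reactant and product.

Now the calculation, one item at a time. What is the yardstick? Unless something else is named, barriers are counted from the minimum at the reactant end of the path and given in electronic energy, in the gas phase, at ωB97M-V/def2-TZVP//B3LYP-D3(BJ)/def2-SVP.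

How high is the climb, then? For this boat path the calculation arrives at a barrier that comes to 36.0 kcal/mol above the minimum at the reactant end of the path, in electronic energy at ωB97M-V/def2-TZVP//B3LYP-D3(BJ)/def2-SVP in the gas phase. The blind forecast of 35.0 kcal/mol for the barrier in electronic energy above the minimum at the reactant end of the path at ωB97M-V/def2-TZVP//B3LYP-D3(BJ)/def2-SVP in the gas phase lies 1.0 kcal/mol under the calculated value and counts as a hit. The step as a whole has a reaction energy that comes to -14.5 kcal/mol between the minima at the two ends of the path, in electronic energy at ωB97M-V/def2-TZVP//B3LYP-D3(BJ)/def2-SVP in the gas phase.

Take the new bond next. The product end has C5-C7 at 1.53 Å at the product end of the path, and the saddle point has C5-C7 at 2.45 Å at the transition state. The forecast of 2.27 Å for C5-C7 is 0.18 Å shorter than the calculated value.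

What about the bond that breaks? The reactant end has O6-C3 at 1.42 Å at the reactant end of the path, and the saddle point has O6-C3 at 2.02 Å at the transition state. On this distance, the forecast of 1.98 Å for O6-C3 is 0.04 Å shorter than the calculated value and counts as a hit.

That leaves the look of the saddle point. By bond order is meant the Wiberg bond order in the IAO basis, by charge the IAO charge, at B3LYP-D3(BJ)/def2-SVP. The optimised structure carries a C5-C7 bond order of 0.26 at the transition state and an O6-C3 bond order of 0.35. Around the oxygen end of the ring you find a C8-O6 bond order of 1.47 and a C5-C8 bond order of 1.41. Along the allyl part you find a C3-C4 bond order of 1.42 and a C4-C7 bond order of 1.55.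

What do the two atoms of the breaking bond carry? The oxygen has -0.31 e on O6 at the reactant end of the path and -0.41 e on O6 at the transition state. The carbon has -0.04 e on C3 at the reactant end of the path and -0.13 e on C3 at the transition state.

How far has each bond travelled? C5-C7 has covered 26% of the way to its product bond order, and O6-C3 has covered 63% of the way to its product bond order. The two forming and breaking bonds have made 44% of their change in bond order on average. The blind forecast that the transition state would be central holds: the transition state is central.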